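The question: which bonds change in `C=[CH:9][N:6](C)[C:2](=O)[NH2:7]>>C[N:6]=[C:2]=O.C=[CH:9][NH2:7]`, what barrier do two kinds of calculation give for it, where does it stand in its class, and what allowance belongs to a next step of that class? The reactant `C=[CH:9][N:6](C)[C:2]([NH2:7])=O` is a urea: N6 carries a methyl group, a vinyl group through C9 and the carbonyl carbon C2, and C2 carries the carbonyl oxygen and the amino group of N7. The class of this step gathers steps that start from one molecule, drawn from a public data set and recomputed alike, in each of which, as here, a carbon-nitrogen bond forms, two carbon-nitrogen bonds break and a carbon-nitrogen single bond becomes a double bond. Of a structure only the changing bonds, and which of them have an atom in common, decide on membership; 10 non-hydrogen atoms is the largest member's size. C9 bears one hydrogen, N6 and a double bond to the methylene end. N7 bears two hydrogens and C2. C2 stands between the two nitrogens. The C2-N7 bond breaks and the N6-C9 bond breaks. The N7-C9 bond forms, and N6-C2 rises to a double bond. At the saddle point N6, C2, N7 and C9 form a ring of four atoms. One molecule becomes two. The new N7-C9 bond gives `C=[CH:9][NH2:7]`, vinylamine, where C9 now bears N7. The new double bond gives `C[N:6]=[C:2]=O`, methyl isocyanate, where C2 bears two double bonds, to N6 and to oxygen. Barriers from the minimum at the reactant end of the path, in electronic energy, in the gas phase, on geometries optimised at B3LYP-D3(BJ)/def2-SVP. -0.5 kcal/mol: by so much this step's barrier moves from B3LYP-D3(BJ)/def2-SVP, 69.6 kcal/mol, to ωB97M-V/def2-TZVP, 69.1 kcal/mol. Its class, 162 steps computed alike, has a median of +0.1 kcal/mol for that change, with eight of ten from -2.4 kcal/mol to +4.5 kcal/mol: this step lies inside that span. A small median move, +0.1 kcal/mol: the allowance is what to mind; the barrier at ωB97M-V/def2-TZVP of a next step computed alike is estimated by its barrier at B3LYP-D3(BJ)/def2-SVP with the class's median added, give or take 4.4 kcal/mol: in the class itself that held for eight of ten or more of the steps. On this step itself the barrier at B3LYP-D3(BJ)/def2-SVP lies 0.5 kcal/mol from the one at ωB97M-V/def2-TZVP; the median added brings it to 69.7 kcal/mol, 0.6 kcal/mol away: within the allowance; on this step the median added makes the miss larger, not smaller. This step is itself among the 162 steps counted.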